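Two molecules meet: `Br[C:4]#[N+:8][O-:2]` and `C=CC(=O)[CH:5]=[CH2:7]`. In the nitrile oxide, C4 carries the bromine and is bonded to N8, and N8 carries O2, so the reacting chain runs C4, N8, O2, with a bromine on one end and an oxygen with a formal negative charge at the other. In the ketone, one vinyl group takes part. Its C5 is bonded to the carbonyl carbon and so carries the acyl group, while its C7 is a methylene end bearing only hydrogens. The second vinyl group sits on the carbonyl carbon as well, and none of its bonds changes.

The question at the fork is which end of the chain meets which alkene carbon. Two bonds form on each path. On the substituted carbon at oxygen path, C4-C7 forms and O2-C5 forms, giving `C=CC(=O)[C@H:5]1[CH2:7][C:4](Br)=[N:8][O:2]1`, with the acyl group on the ring carbon bonded to oxygen. On the substituted carbon at carbon path, C4-C5 forms and O2-C7 forms, giving `C=CC(=O)[C@H:5]1[CH2:7][O:2][N:8]=[C:4]1Br`, with the acyl group on the ring carbon next to the one bearing the bromine. Either way the product holds a five-membered ring of C4, N8, O2 and the two alkene carbons. On both paths C4-N8 ends as a double bond and C5-C7 drops to a single bond.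

What can the structures alone say about the two barriers? The forecaster reasoned that the ketone would make the alkene electron poor and that the bromine would make the dipole electrophilic. It reasoned that the two orbital interactions would then be balanced and that the groups beside the reacting atoms would decide. The forecaster thought that the bromine on C4 and the acyl group on C5 would stand in each other's way if those two carbons bonded. It judged that the oxygen end would tolerate the substituted carbon better. The forecaster expected that the path placing the substituted carbon at oxygen would have the lower barrier. It argued that the orbital coefficients at the terminal carbon would partly offset this, and it guessed a size for the gap.

The level is ωB97M-V/def2-TZVP//B3LYP-D3(BJ)/def2-SVP in the gas phase and the energies are given in electronic energy, unless something else is named; a barrier is counted from the separated molecules. For the order of the two barriers, the blind forecast that the substituted carbon at oxygen path would have the lower barrier holds: the barrier in electronic energy above the separated molecules at ωB97M-V/def2-TZVP//B3LYP-D3(BJ)/def2-SVP in the gas phase on the substituted carbon at carbon path, 8.4 kcal/mol, is higher than that on the substituted carbon at oxygen path, 6.5 kcal/mol. The blind forecast of 1.5 kcal/mol for the gap by which the substituted carbon at oxygen path would lie below the other, both barriers taken in electronic energy above the separated molecules at ωB97M-V/def2-TZVP//B3LYP-D3(BJ)/def2-SVP in the gas phase, came out 0.4 kcal/mol too small, which counts as a hit.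

How far apart do the two paths stand? The barrier in electronic energy above the separated molecules at ωB97M-V/def2-TZVP//B3LYP-D3(BJ)/def2-SVP in the gas phase of the substituted carbon at carbon path lies 1.9 kcal/mol above that of the substituted carbon at oxygen path. In the calculation, the substituted carbon at oxygen path is favoured over the substituted carbon at carbon path, of the paths computed.

What do the two transition states look like? At each of them the reacting atoms form a ring of five atoms, and the ketone's carbonyl group is s-cis to the reacting double bond on both paths. Charges are IAO charges and bond orders are Wiberg bond orders in the IAO basis, at B3LYP-D3(BJ)/def2-SVP. Each path has two forming bonds to follow. C4-C7 stands at 26% of its change in bond order at the transition state of the substituted carbon at oxygen path, and O2-C5 stands at 16% of its change in bond order. In the rival path, C4-C5 stands at 24% of its change in bond order at the transition state of the substituted carbon at carbon path, and O2-C7 stands at 26% of its change in bond order. At the transition state of the substituted carbon at carbon path, O2-C7 and C4-C5 are about equally far along. As for where the saddle points stand on the way to the products, the transition state is early in both paths.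

Turning to the charges, the two paths are about the same in the charge on C4 and the charge on O2, all at the transition state. What differs lies on the alkene carbons. Here the calculation has a charge of -0.25 e on C7 at the transition state of the substituted carbon at oxygen path and a charge of -0.17 e on C5. Across the fork stand a charge of -0.20 e on C7 at the transition state of the substituted carbon at carbon path and a charge of -0.21 e on C5.

What of the two ring products? At that end of the paths, the reaction energy in electronic energy between the separate, relaxed molecules of the two sides at ωB97M-V/def2-TZVP//B3LYP-D3(BJ)/def2-SVP in the gas phase on the substituted carbon at carbon path, -54.5 kcal/mol, is higher than that on the substituted carbon at oxygen path, -57.5 kcal/mol.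

And the barriers from the method that supplied the geometries? The barrier in electronic energy above the separated molecules at B3LYP-D3(BJ)/def2-SVP in the gas phase on the substituted carbon at carbon path, 3.8 kcal/mol, is higher than that on the substituted carbon at oxygen path, 1.7 kcal/mol.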